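The forecaster could see the drawn structures, the list of bonds that change, and the name of the method and the medium. It could see no energy, no optimised geometry and no bond order. The reactant is `C[C@:5](N)([OH:6])[CH2:7][C:4]#N`, in which C5 carries a methyl group, an amino group, the hydroxyl oxygen O6 and the methylene carbon C7. C7 is in turn joined to the cyano carbon C4. The products are `[CH2:7]=[C:5](C)N` and `N#[C:4][OH:6]`. To get from one side to the other, O6-C4 forms, C7-C4 breaks and C5-O6 breaks, and in the drawn structures C5-C7 rises to a double bond. The reacting atoms C4, O6, C5 and C7 make up a ring of four atoms at the transition state.

From this the forecaster reasoned that a fragmentation through four centres would be costly, since the bonds could not align well. It expected no help from a surrounding medium. The forecaster argued that the amino nitrogen could push electron density toward C5 as the oxygen departs, and it expected this to make the loss of O6 from C5 the leading event and to reduce the cost somewhat. The cyano carbon was thought to be a reasonable acceptor for the incoming oxygen. The forecaster thought that the bond from C7 to C4 would trail, since negative charge on C7 should be relieved only as the new double bond develops. It therefore expected the breaking carbon-oxygen bond to be the longer of the two breaking bonds at the saddle point. Because two bonds should be substantially broken while the new bond and the double bond should still be incomplete, the forecaster judged that the transition state would be central.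

Geometry comes before energy in this case. The optimised reactant has C5-O6 measuring 1.42 Å at the reactant end of the path, and the saddle point has C5-O6 measuring 2.10 Å at the transition state. For this carbon-oxygen distance, the forecast of 2.05 Å for C5-O6 came out 0.05 Å too short, which counts as a hit. The carbon-carbon bond to the cyano group is the next to examine: the computed structures show C7-C4 measuring 1.46 Å at the reactant end of the path and C7-C4 measuring 1.55 Å at the transition state. The forecast of 1.95 Å for C7-C4 came out 0.40 Å too long. The bond that closes the ring is found with O6-C4 measuring 1.63 Å, against O6-C4 measuring 1.28 Å at the product end of the path.

Lengths alone do not say how much bonding remains, and for that the electronic analysis is needed; the bond orders are of Wiberg's kind, in the IAO basis and the charges are IAO charges, at B3LYP-D3(BJ)/def2-SVP. In these terms the bond order of C7-C4 at the transition state, 0.89, is larger than that of C5-O6, 0.28. Expressed as progress, C5-O6 has made 72% of its change in bond order at the transition state, and C7-C4 has made 16% of its change in bond order. For the new bond to oxygen, O6-C4 has made 47% of its change in bond order. As to the course of the whole path, the path runs in two stages through a single transition state, with no minimum between them. Over the set of bonds, the three forming and breaking bonds have made 45% of their change in bond order on average at the transition state. Concerning the place of the saddle point along the path, the blind forecast that the transition state would be central holds: the transition state is central.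

The height of the saddle point remains. As a convention, what follows is electronic energy at ωB97M-V/def2-TZVP on geometries from B3LYP-D3(BJ)/def2-SVP in the gas phase wherever nothing else is named, with each barrier counted from the minimum at the reactant end of the path. The fragmentation comes with a reaction energy in electronic energy between the minima at the two ends of the path at ωB97M-V/def2-TZVP//B3LYP-D3(BJ)/def2-SVP in the gas phase that comes to 24.7 kcal/mol. The calculation finds a barrier in electronic energy above the minimum at the reactant end of the path at ωB97M-V/def2-TZVP//B3LYP-D3(BJ)/def2-SVP in the gas phase that comes to 65.9 kcal/mol. Against that figure, the blind forecast of 44.0 kcal/mol for the barrier in electronic energy above the minimum at the reactant end of the path at ωB97M-V/def2-TZVP//B3LYP-D3(BJ)/def2-SVP in the gas phase came out 21.9 kcal/mol too low.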